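A: The forecaster could see the structures, the bonds that change, the level and the medium, and it could see no number of the calculation.

B: Then start where it started. What is the step?

A: The step as drawn is `CO[C:8](=[CH2:1])[O:5][CH2:7][C:9](C(=O)N(C)C)=[CH2:4]>>CO[C:8]([CH2:1][CH2:4][C:9](C(=O)N(C)C)=[CH2:7])=[O:5]`.

A: As drawn, from left to right, this step is a Claisen-type [3,3]-sigmatropic rearrangement of an allyl vinyl or allyl aryl ether, sulfide or amine.

B: What can anyone read off the drawing?

A: C8 bears the methoxy group, O5 and a double bond to C1. O5 is joined to C7, and C7 to C9. C9 bears the dimethylamide group and a double bond to C4. C1-C4 forms and O5-C7 breaks. C8-O5 and C7-C9 each rise to a double bond, while C1-C8 and C9-C4 each drop to a single bond. The product carries an ester group at C8 and a methylene end, C7, on C9.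

B: What did the forecaster make of the methoxy group on C8?

A: It reasoned that this group would push electron density toward C1. The forecaster expected the same group to stabilise positive character at C8 as O5-C7 loosened. The forecaster concluded that bond breaking would run ahead of bond making, so that the transition state should be looser and somewhat dissociative.

B: What lengths should that give?

A: The forecaster expected O5-C7 to be rather long at the transition state. C1-C4 should still be only forming there.

B: And the dimethylamide group on C9?

A: The forecaster thought that it would pull electron density out of the allyl fragment. That pull should not hinder the shift, and it might help slightly.

B: How did that reach a barrier?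

A: The forecaster reasoned that the methoxy group would lower the cost of a parent allyl vinyl ether shift, and that the amide would lower it a little further.

B: And the look of the transition state?

A: The forecaster judged that it would be central. It reasoned that advanced bond breaking, partial bond making and a strongly downhill energy change would lead there.

B: So to the calculation. How high is the climb?

A: Barriers are counted from the reactant at its lowest located minimum; unless something else is named they are given in electronic energy, in the gas phase, at ωB97M-V/def2-TZVP//B3LYP-D3(BJ)/def2-SVP. The calculation arrives at a barrier in electronic energy above the reactant at its lowest located minimum at ωB97M-V/def2-TZVP//B3LYP-D3(BJ)/def2-SVP in the gas phase that comes to 21.8 kcal/mol. The blind forecast of 26.0 kcal/mol for the barrier in electronic energy above the reactant at its lowest located minimum at ωB97M-V/def2-TZVP//B3LYP-D3(BJ)/def2-SVP in the gas phase was 4.2 kcal/mol too high.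

B: And the energy of the whole step?

A: Between the two sides stands a reaction energy in electronic energy between the separate, relaxed molecules of the two sides at ωB97M-V/def2-TZVP//B3LYP-D3(BJ)/def2-SVP in the gas phase that comes to -39.1 kcal/mol.

B: Now the saddle point itself. What shape does the ring take?

A: The six reacting atoms lie in a ring, in a chair.

B: Take the new bond.

A: For the new bond the calculation has C1-C4 measuring 1.54 Å at the product end of the path and C1-C4 measuring 2.28 Å at the transition state. The forecast of 2.30 Å for C1-C4 was 0.02 Å too long, which counts as a hit.

B: And the bond that breaks?

A: The optimised structure starts from O5-C7 measuring 1.43 Å at the reactant end of the path and reaches O5-C7 measuring 1.72 Å at the transition state. The forecast of 2.02 Å for O5-C7 was 0.30 Å too long.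

B: Lengths alone leave the ring bonds open. What measure comes next?

A: By bond order is meant the Wiberg bond order in the IAO basis, by charge the IAO charge, at B3LYP-D3(BJ)/def2-SVP. The saddle point has a bond order of 0.32 for C1-C4 at the transition state and a bond order of 0.59 for O5-C7. The ring also carries a bond order of 1.26 for C8-O5 and a bond order of 1.24 for C7-C9. The remaining two ring bonds come in at a bond order of 1.48 for C1-C8 and a bond order of 1.52 for C9-C4.

B: How does the path run, and how far along is each of the two bonds at the saddle point?

A: Along the path the bonds change in one stage. C1-C4 stands at 32% of its change in bond order at the transition state, and O5-C7 stands at 36% of its change in bond order. O5-C7 and C1-C4 are about equally far along at the transition state.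

B: And the two as a pair?

A: The two forming and breaking bonds have made 34% of their change in bond order on average at the transition state. The blind forecast that the transition state would be central does not hold: this is an early transition state.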